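A: Every bond stays in place on both sides of the step, and start and end share one drawing. Here is molecule A, `Oc1c(nc2c([N:3](CC)[C:6](=O)[C:1](=[O:4])[N:2]3[CH2:7]CN(C[CH2:5]3)C)cccn2c1=O)C(NCc1ccc(cc1)F)=O`, and here is molecule B, `c1ccc(cc1)C(N1CCC2([CH2:9][N:13]([C:11](=[O:12])[CH:14]3[CH2:8]CN(CC3)C3CCC3)[CH2:10]C2)CC1)=O`.

B: What moves in each?

A: In each the step is a turn around the bond from carbon to nitrogen of a tertiary amide.

B: Which method supplied the structures along the way?

A: Behind the structures and energies stands OrbMol v2, a neural network potential. Look at the drawings around the axis. In both, the nitrogen sits inside a saturated ring, and two ring methylene carbons stand on it, C5 and C7 on N2, C9 and C10 on N13. Each carbonyl carbon carries its oxygen, O4 on C1 and O12 on C11.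

B: The differences begin there. N2 belongs to a piperazine with a methyl group on its other nitrogen, while N13 belongs to a pyrrolidine joined through a spiro carbon to a piperidine that bears a benzoyl group. C1 is bonded to C6, a second carbonyl carbon, whose amide nitrogen N3 carries an ethyl group and a fused pyridopyrimidinone. C11 is bonded to C14, a ring carbon of a piperidine with a cyclobutyl group on its nitrogen.

A: Take the piperazine amide first. The side of O4 of molecule A is held by C7 at the start and by C5 at the end. C7 and C5 of molecule A are alike in the drawing, so any gap between the ends comes from the shape of the rest.

B: How do the ring arms travel?

A: The torsion O4-C1-N2-C5 of molecule A moves from about 170° through 76° in the transition state to about -5°. At the transition state the torsion O4-C1-N2-C7 of molecule A comes to -54°; it is about 5° at the start and about 175° at the end. At the transition state both groups on N2 of molecule A lean toward O4, one on each face of the carbonyl plane.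

B: Does the axis stretch on the way?

A: At the start C1-N2 of molecule A is 1.34 Å, at the saddle point 1.42 Å, at the end 1.34 Å. At the start C1-O4 of molecule A is 1.22 Å, at the saddle point 1.20 Å, at the end 1.22 Å. The total of the bond angles around N2 of molecule A reads about 340° in the transition state, against 358° at the start and 360° at the end.

B: And the neighbouring carbonyl at C6?

A: C1-C6 of molecule A stays at 1.54 Å throughout. At the saddle point the twist about C6-C1 (zero when flat) of molecule A comes to about 40°; it is about 60° at the start and about 45° at the end.

B: Now the spiro amide. Here C9 is bonded to the spiro carbon and C10 to a ring methylene, and the two arms differ in the drawing. At the start C10 of molecule B stands on the side of O12, and at the end C9 does. At the start the torsion O12-C11-N13-C10 of molecule B is about 0°, at the transition state 63°, at the end about 165°. The dihedral angle O12-C11-N13-C9 of molecule B is about 180° at the start, -60° at the saddle and about 10° at the end. At the transition state both groups on N13 of molecule B lean toward O12, one on each face of the carbonyl plane.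

A: Does the axis stretch here too?

B: At the start C11-N13 of molecule B is 1.36 Å, at the transition state 1.44 Å, at the end 1.36 Å. C11-O12 of molecule B goes from 1.22 Å at the start to 1.21 Å at the saddle point and to 1.22 Å at the end. The angle sum at N13 of molecule B moves from 360° through about 335° in the transition structure to 356°.

A: Does anything else turn along with it?

B: The group joined through C11-C14 of molecule B turns as well. The dihedral angle N13-C11-C14-C8 of molecule B moves from about 50° through -65° at the saddle point to about -140°.

A: The potential aims to copy ωB97M-V/def2-TZVPD.

B: What serves as the reference for the energies?

A: Numbers mean gas-phase electronic energy, counted from the first minimum.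

B: The computation finds a 24.0 kcal/mol barrier for molecule A, against a climb of 18.5 kcal/mol to the saddle point for molecule B.

A: One starting conformer of each molecule was followed.

B: The second minimum of molecule A sits 4.0 kcal/mol above the first. Counted from the start, the final form of molecule B is 2.6 kcal/mol higher. The tally also holds a barrier of 20.0 kcal/mol for the way back of molecule A and 15.9 kcal/mol for the reverse step of molecule B.

A: Each molecule has one computed saddle point here, and more may exist.

B: With a second carbonyl carbon on C1 and a ring carbon on C11, which barrier stands higher?

A: The barrier of molecule A is 5.5 kcal/mol higher than that of molecule B.

B: The rings on the two nitrogens also differ, piperazine against pyrrolidine, and a spiro carbon appears in one of them.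

A: These are different molecules, so a gap in barrier need not come from the axis alone.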